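`Clc1cccc([N:4]=[N+:5]=[N-:1])c1.C[C:6](C)=[CH2:7]`

Two bonds have to be made here, N4-C7 and N1-C6, and no bond is cut outright. The partners are the aryl azide `Clc1cccc([N:4]=[N+:5]=[N-:1])c1` and the alkene `C[C:6](C)=[CH2:7]`. In the azide, N4 carries the chlorophenyl ring, N5 is the middle nitrogen with the formal positive charge, and N1 is the terminal nitrogen with the formal negative charge. In the alkene, C6 carries the two methyl groups and C7 is the plain methylene end. The product is `C[C:6]1(C)[N:1]=[N:5][N:4](c2cccc(Cl)c2)[CH2:7]1`, a ring of five atoms in which N4 is joined to the methylene carbon and N1 to the carbon with the two methyl groups.

The drawn structures show what else has to give. C7-C6 drops to a single bond, and N4-N5 drops to a single bond as well, while a double bond between N1 and N5 remains in the product. The reacting atoms N1, N5, N4, C7 and C6 make up a ring of five atoms at the transition state.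

That leaves the questions a chemist wants answered. How high is the barrier? Where on the way does the top of the hill lie? Do the bond changes come in one go, or is there a halt between them? And how far apart do the ends stand at the points along the way?

Two conventions are needed to read what comes next. For the energies, barriers are counted from the complex of the two partners; unless something else is named they are given in electronic energy, in the gas phase, at B3LYP-D3(BJ)/def2-SVP. For the bonds, the bond orders are of Wiberg's kind, in the IAO basis.

Start at the reactant end and look at the two gaps between nitrogen and carbon. In the calculation, at 2% of the stretch of the path in which the bonds change the electronic energy at B3LYP-D3(BJ)/def2-SVP in the gas phase is 13.0 kcal/mol above the complex of the two partners, with N4-C7 at 2.51 Å (bond order 0.06), N1-C6 at 2.62 Å (0.05).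

Next, look for the top. The computed path shows that the transition state lies at 42% of the stretch of the path in which the bonds change, and judged by how far the bond changes have come, the transition state is early. The hill itself comes out as a barrier in electronic energy above the complex of the two partners at B3LYP-D3(BJ)/def2-SVP in the gas phase that comes to 21.6 kcal/mol. A single-point energy on the same geometries yields a barrier in electronic energy above the complex of the two partners at ωB97M-V/def2-TZVP//B3LYP-D3(BJ)/def2-SVP in the gas phase that comes to 26.0 kcal/mol.

What of the course of the bond changes? Here along the path the bonds change in one stage. For the two new bonds taken one by one, N4-C7 reaches half of its change at 57% of the stretch of the path in which the bonds change, and N1-C6 reaches half of its change at 53% of that stretch.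

Now move to the product side of the hill and look again at the same two contacts, and at where the energy stands against the starting complex. On that side, at 74% of the stretch of the path in which the bonds change the electronic energy at B3LYP-D3(BJ)/def2-SVP in the gas phase is 10.0 kcal/mol above the complex of the two partners, with N4-C7 at 1.87 Å (bond order 0.70), N1-C6 at 1.77 Å (0.74).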